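The groups at the reacting atoms can be read off the drawing of the step: `N#Cc1ccc([C:9]2=[CH:1][CH2:6][N:2]=[N:7][CH2:3]2)cc1>>N#Cc1ccc([C:9]([CH:1]=[CH2:6])=[CH2:3])cc1.[N:2]#[N:7]`. As drawn, from left to right, this step is a retro-Diels-Alder loss of dinitrogen from a 3,6-dihydropyridazine to a diene. The reactant `N#Cc1ccc([C:9]2=[CH:1][CH2:6][N:2]=[N:7][CH2:3]2)cc1` holds a six-membered ring of four carbons and two nitrogens, in the sequence C9, C1, C6, N2, N7, C3. N2 and N7 are joined by a double bond and carry no substituent. Each is bonded to a methylene carbon: N2 to C6, and N7 to C3. C1 bears one hydrogen and is double-bonded to C9. C9 bears a benzene ring with a cyano group in the para position, and its third bond goes to C3. C6-N2 breaks, and C3-N7 breaks. N7-N2 rises to a triple bond, which gives dinitrogen, `N#N`. C6-C1 rises to a double bond, C9-C3 rises to a double bond, and C1-C9 drops to a single bond. The four carbons C3, C9, C1 and C6 make up the open chain of the diene `[CH2:6]=[CH:1][C:9](=[CH2:3])c1ccc(C#N)cc1`, in which C3 and C6 are the terminal methylene carbons. Every structure stays as optimised in the gas phase; a solvent model changes the energy alone; the barriers told here are electronic energies, all at B3LYP-D3(BJ)/def2-SVP; barriers are heights above the reactant at its lowest located minimum. From a conductor-like polarizable continuum model of acetonitrile to the SMD (solvation model based on density) continuum model of acetonitrile this step's barrier goes from 11.7 kcal/mol to 12.6 kcal/mol, and the shift is +0.9 kcal/mol. With 345 steps of this class counted, eight of ten shifts lie from +0.5 kcal/mol to +0.9 kcal/mol, around a median of +0.7 kcal/mol; this step, itself counted, lies at the upper edge of that span. If a further step of this class is in question, the estimate of the barrier in the SMD model of acetonitrile is the value in the conductor-like model of acetonitrile plus 0.7 kcal/mol; the margin that goes with the estimate is 0.2 kcal/mol, the span's greatest distance from the median; that margin is on the change of model alone. This step's barrier by the rule is 11.7 kcal/mol plus 0.7 kcal/mol, which is 12.4 kcal/mol, and the calculation in the SMD model of acetonitrile has 12.6 kcal/mol, a distance of 0.2 kcal/mol, inside the margin; without the 0.7 kcal/mol of the rule the gap is 0.9 kcal/mol.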